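Groups at the reacting atoms, straight off the drawing of `C[C:1](C)([C:4]#[CH:8])[O:2][S@@:5](=O)c1ccncc1>>C[C:1](C)=[C:4]=[CH:8][S:5](=O)(c1ccncc1)=[O:2]`: C1 carries two methyl groups, the alkyne carbon C4 and O2; C8 is the terminal alkyne carbon with its one hydrogen; S5 carries O2, a second oxygen as a sulfinyl group, and a pyridine ring joined through the carbon opposite the ring nitrogen, and its configuration is drawn as defined. The step drawn here, read from left to right, is a [2,3] rearrangement of a propargyl sulfinate to an allenyl sulfone. The new bond is C8-S5: the sulfur, bonded to O2 in the reactant, picks up the terminal alkyne carbon. C1-O2 breaks, and C1 is left bonded to carbon alone. Along the carbon chain, C4-C1 rises to a double bond and C8-C4 drops from a triple to a double bond, while O2-S5 rises to a double bond. At the saddle point the reacting atoms form a ring of five atoms. New in the product: C1, C4 and C8 make up an allene unit, C8 bears its hydrogen and the sulfur, and S5 is a sulfone sulfur with two doubly bonded oxygens, its pyridine ring and C8. Electronic energies in the gas phase, barriers from the reactant at its lowest located minimum; both levels on geometries from B3LYP-D3(BJ)/def2-SVP. This step's barrier is 29.7 kcal/mol at B3LYP-D3(BJ)/def2-SVP and 23.1 kcal/mol at B3LYP-D3(BJ)/def2-TZVP: it moves by -6.6 kcal/mol. The class's own record, 85 steps computed alike: a median move of -6.2 kcal/mol, eight of ten from -7.2 kcal/mol to -5.6 kcal/mol: this step lies inside that span. For a next step computed alike expect the barrier at B3LYP-D3(BJ)/def2-TZVP within 1.0 kcal/mol of its barrier at B3LYP-D3(BJ)/def2-SVP plus the class's median: it held in eight of ten or more of these steps. By themselves this step's two barriers differ by 6.6 kcal/mol; the sum with the median, 23.5 kcal/mol, is 0.4 kcal/mol off, within the allowance. This step does not belong to the 85 steps counted.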